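The bonds to make and break can be read straight off the drawing, `COC[c:3]1nc[cH:9][n:4][n:6]1.CO[C:7]#[CH:8]>>COC[c:3]1nc[cH:9][c:7](OC)[cH:8]1.[N:4]#[N:6]`: C3-C8 and C9-C7 form, C3-N6 and N4-C9 break. As drawn, from left to right, this step is a Diels-Alder reaction of a triazine or pyridazine with an alkyne in which dinitrogen leaves in the same kinetic step. From the saddle point the path followed at this level leads down to the aromatic ring and dinitrogen and passes the bicyclic adduct's geometry without stopping at a minimum.

Now for what each molecule brings to the flask: partner A is `COC[c:3]1nc[cH:9][n:4][n:6]1`, which bears C3, N4, N6 and C9, and partner B is `[CH:8]#[C:7]OC`, which bears C7 and C8. Partner A is a six-membered ring holding three nitrogens. N4 and N6 sit side by side in that ring and leave as dinitrogen. C3 carries the methoxymethyl group and C9 carries a hydrogen. On partner B, C7 carries the methoxy group and C8 a hydrogen. The substituted ring carbon C3 therefore meets the hydrogen-bearing alkyne end C8, and C9 meets the methoxy-bearing end C7.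

Three things I want to know before I trust this step. Which partner gives electrons? Do the two new bonds grow in step? How much of the ring opening has happened by the top of the climb?

A word on terms: by bond order is meant the Wiberg bond order in the IAO basis, by charge the IAO charge, at B3LYP-D3(BJ)/def2-SVP. On the electrons, the orbitals come in here: the gap from the HOMO of partner A to the LUMO of partner B at B3LYP-D3(BJ)/def2-SVP, 7.9 eV, is larger than the gap from the HOMO of partner B to the LUMO of partner A at B3LYP-D3(BJ)/def2-SVP, 4.4 eV. The charge count at the saddle point runs the same way, as partner B has given up 0.04 e of charge at the transition state.

Now the geometry. The optimised structure has 2.22 Å for C3-C8 and 2.15 Å for C9-C7 and 1.39 Å for C3-N6 and 1.38 Å for N4-C9 at the transition state. What about the two new bonds? The bond order of C3-C8 at the transition state, 0.31, and that of C9-C7, 0.32, are about the same, and C9-C7 and C3-C8 are about equally far along at the transition state. And the ring bonds that have to go? C3-N6 stands at 15% of its change in bond order at the transition state, and N4-C9 stands at 15% of its change in bond order. As for the sequence, along the path C3-C8 changes before C3-N6. What moves in the vibration at the top, which has a single imaginary frequency of 497i cm-1? Of the stretching of the four forming and breaking bonds in the imaginary mode, C9-C7 makes up 55%, and in the same mode of the stretching of the four forming and breaking bonds in the imaginary mode, C3-N6 makes up 1%.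

Where does the top sit on the way from reactants to products? On average the four forming and breaking bonds stand at 19% of their change in bond order at the transition state, and the saddle point is early. The path runs in two stages through a single transition state, with no minimum between them.

Finally, what does it cost, and where does it end? Energies are given in enthalpy at M06-2X/def2-TZVP//B3LYP-D3(BJ)/def2-SVP in the gas phase and a barrier is counted from the separated molecules, unless something else is named. The climb comes out as a 21.3 kcal/mol barrier in enthalpy above the separated molecules at M06-2X/def2-TZVP//B3LYP-D3(BJ)/def2-SVP in the gas phase. The step ends at a reaction energy of -111.4 kcal/mol in enthalpy between the separate, relaxed molecules of the two sides at M06-2X/def2-TZVP//B3LYP-D3(BJ)/def2-SVP in the gas phase.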